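The forecaster thought at once of a tight ring of reacting atoms in which a hydrogen is handed across while a new bond closes. Let us put the two molecules on the board and follow that thought. We have `C=N` and `CC(C)(C)C#N`, and the whole change reads `CC(C)(C)[C:4]#[N:2].N=[CH2:5]>>[H]/N=[CH:5]\[N:2]=[CH:4]\C(C)(C)C`. To keep names straight, partner A is `[CH2:5]=N`, which bears C5 and H5, and partner B is `CC(C)(C)[C:4]#[N:2]`, which bears N2 and C4. Reading the drawing, H5-C5 breaks, H5-C4 forms, C5-N2 forms, and the product is `[H]/N=C\N=C\C(C)(C)C`.

The forecaster reasoned that a hydrogen transfer through so small a ring should be electronically disfavoured. It reasoned further that the cyano group should be a poor partner, since its triple bond was thought to be short and stiff and its nitrogen lone pair was pictured as lying along the axis. The tert-butyl group on C4 was expected to push the barrier up slightly. On the imine side the forecaster assumed that nothing special would stabilise the migrating hydrogen. The barrier it expected was one typical of forbidden transfers of this topology. The forecaster also argued that the reaction should release only a little energy, so that the transition state should sit in the middle of the path. It pictured the hydrogen roughly midway between its two carbons, and it pictured the new carbon-nitrogen bond as still stretched beyond a single bond.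

Now we turn to the optimised saddle point, where the reacting atoms form a ring of four atoms. We start with the hydrogen on its way to the cyano carbon, and the geometry has H5-C4 measuring 1.36 Å at the transition state, against H5-C4 measuring 1.11 Å at the product end of the path. The blind forecast of 1.45 Å for H5-C4 at the transition state came out 0.09 Å too long, which counts as a hit. The bond it leaves shows H5-C5 measuring 1.47 Å, and it began as H5-C5 measuring 1.10 Å at the reactant end of the path. Next we look across the ring at the contact of carbon and nitrogen, where we find C5-N2 measuring 2.03 Å at the transition state, to be set beside C5-N2 measuring 1.40 Å at the product end of the path. For that distance, the blind forecast of 1.75 Å for C5-N2 at the transition state came out 0.28 Å too short.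

How does the saddle point move? It carries a single imaginary frequency of 1349i cm-1. Within that mode, H5-C5 makes up 51% of the stretching of the three forming and breaking bonds in the imaginary mode, H5-C4 makes up 48% of the stretching of the three forming and breaking bonds in the imaginary mode, and C5-N2 makes up 1% of the stretching of the three forming and breaking bonds in the imaginary mode.

How far have the bonds come? A word on definitions: the charges are IAO charges and the bond orders are of Wiberg's kind, in the IAO basis, at B3LYP-D3(BJ)/def2-SVP. Bond by bond, H5-C5 has made 58% of its change in bond order at the transition state, H5-C4 has made 50% of its change in bond order, and C5-N2 has made 41% of its change in bond order. Over the set, the three forming and breaking bonds have made 50% of their change in bond order on average. Regarding where the saddle point lies on the path, the blind forecast that the transition state would be central holds: this is a central transition state.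

Now we need energies, and the convention comes with them: the level is ωB97M-V/def2-TZVP//B3LYP-D3(BJ)/def2-SVP in the gas phase and the energies are given in electronic energy, unless something else is named; a barrier is counted from the complex of the two partners. The two ends of the path are linked by a reaction energy of -4.5 kcal/mol in electronic energy between the minima at the two ends of the path at ωB97M-V/def2-TZVP//B3LYP-D3(BJ)/def2-SVP in the gas phase. We can also ask what it costs to bend each molecule into its shape at the saddle point: the 63.1 kcal/mol of electronic energy to distort partner A, the 15.2 kcal/mol of electronic energy to distort partner B and the electronic interaction energy of -6.2 kcal/mol between them add up to the barrier of 72.1 kcal/mol in electronic energy above the separated molecules at B3LYP-D3(BJ)/def2-SVP in the gas phase. That leaves the climb itself, for which the calculation yields a barrier in electronic energy above the complex of the two partners at ωB97M-V/def2-TZVP//B3LYP-D3(BJ)/def2-SVP in the gas phase that comes to 84.5 kcal/mol. The blind forecast of 52.0 kcal/mol for the barrier in electronic energy above the complex of the two partners at ωB97M-V/def2-TZVP//B3LYP-D3(BJ)/def2-SVP in the gas phase came out 32.5 kcal/mol too low.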